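The question is which way round the nitrone `C=CC/[N+]([O-])=C/c1ccccc1` adds across the alkyne `C#CC(F)(F)F`, and how high the barrier is for each orientation.

Start with the structures as drawn, their reacting atoms labelled: `C=CC/[N+:7]([O-:4])=[CH:5]/c1ccccc1` and `FC(F)(F)[C:3]#[CH:6]`. In the nitrone, C5 bears the phenyl group and one hydrogen and is double-bonded to N7. N7 bears O4 and the allyl group, with a positive formal charge on N7 and a negative one on O4. In the alkyne, C3 bears the trifluoromethyl group, C6 bears a hydrogen, and a triple bond joins the two. The nitrone offers two ends, C5 and O4, and the alkyne offers two carbons that are visibly different.

Two pairings are possible, and each makes two new bonds. On the substituted carbon at carbon path, `C=CC/[N+:7]([O-:4])=[CH:5]/c1ccccc1.FC(F)(F)[C:3]#[CH:6]>>C=CC[N:7]1[O:4][CH:6]=[C:3](C(F)(F)F)[C@H:5]1c1ccccc1`, C5-C3 forms and O4-C6 forms. On the substituted carbon at oxygen path, `C=CC/[N+:7]([O-:4])=[CH:5]/c1ccccc1.FC(F)(F)[C:3]#[CH:6]>>C=CC[N:7]1[O:4][C:3](C(F)(F)F)=[CH:6][C@@H:5]1c1ccccc1`, C5-C6 forms and O4-C3 forms. In both, C5-N7 drops to a single bond, and C3 and C6 stay joined by a double bond. At the transition state of either path the reacting atoms form a ring of five atoms. The products as drawn are `C=CC[N:7]1[O:4][CH:6]=[C:3](C(F)(F)F)[C@H:5]1c1ccccc1` and `C=CC[N:7]1[O:4][C:3](C(F)(F)F)=[CH:6][C@@H:5]1c1ccccc1`. Each is a ring of five atoms holding N7, O4, C5, C3 and C6. The trifluoromethyl group stands next to C5 in the one and next to O4 in the other.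

What could be said from the structures alone? The forecaster expected the trifluoromethyl group to polarize the triple bond only mildly, since that group would act by induction alone. The forecaster reasoned that on the substituted carbon at carbon path the groups on C3 and C5 would be forced toward each other. It reasoned that on the substituted carbon at oxygen path C3 would meet the unencumbered O4, and that the slim C6 would approach C5. The forecaster expected that the substituted carbon at oxygen path would have the lower barrier.

Energies are given in electronic energy at ωB97M-V/def2-TZVP//B3LYP-D3(BJ)/def2-SVP in the gas phase and a barrier is counted from the separated molecules, unless something else is named. The blind forecast that the substituted carbon at oxygen path would have the lower barrier does not hold: the barrier in electronic energy above the separated molecules at ωB97M-V/def2-TZVP//B3LYP-D3(BJ)/def2-SVP in the gas phase on the substituted carbon at oxygen path, 10.3 kcal/mol, and that on the substituted carbon at carbon path, 10.3 kcal/mol, are about the same. As for the distance between the two barriers, the barrier in electronic energy above the separated molecules at ωB97M-V/def2-TZVP//B3LYP-D3(BJ)/def2-SVP in the gas phase of the substituted carbon at carbon path and that of the substituted carbon at oxygen path lie 0.0 kcal/mol apart, which counts as about the same. The substituted carbon at carbon path and the substituted carbon at oxygen path lie too close to name a winner.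

How far have the forming bonds come at each saddle point? Here bond orders are Wiberg bond orders in the IAO basis, at B3LYP-D3(BJ)/def2-SVP. On the substituted carbon at carbon path, C5-C3 has made 29% of its change in bond order at the transition state of the substituted carbon at carbon path, and O4-C6 has made 34% of its change in bond order. O4-C6 and C5-C3 are about equally far along at the transition state of the substituted carbon at carbon path. That path shows a synchronicity of 0.93 at the transition state of the substituted carbon at carbon path.

Turning to the substituted carbon at oxygen path, C5-C6 has made 33% of its change in bond order at the transition state of the substituted carbon at oxygen path, and O4-C3 has made 32% of its change in bond order. This path shows a synchronicity of 0.98 at the transition state of the substituted carbon at oxygen path. Set side by side, the mean share of their change in bond order that the two forming bonds have made at the transition state of the substituted carbon at oxygen path, 32%, and that at the transition state of the substituted carbon at carbon path, 31%, are about the same. For the place of the saddle point along each path, the transition state is early in both paths.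

Beyond the transition states lie the two ring products. For these, the reaction energy in electronic energy between the separate, relaxed molecules of the two sides at ωB97M-V/def2-TZVP//B3LYP-D3(BJ)/def2-SVP in the gas phase on the substituted carbon at oxygen path, -51.0 kcal/mol, is higher than that on the substituted carbon at carbon path, -54.4 kcal/mol.

A second pair of barriers completes the answer. The substituted carbon at carbon path has a barrier of 5.5 kcal/mol in electronic energy above the separated molecules at B3LYP-D3(BJ)/def2-SVP in the gas phase on the substituted carbon at carbon path. The substituted carbon at oxygen path has a barrier of 6.5 kcal/mol in electronic energy above the separated molecules at B3LYP-D3(BJ)/def2-SVP in the gas phase on the substituted carbon at oxygen path.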